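In `C[C:5](=[O:2])[N:3](C)[CH:10](N)[OH:4]>>C[CH:5]([OH:2])[N:3](C)[C:10](N)=[O:4]` the bonds to be made are C5-H10 and O2-H4, and the bonds to be broken are C10-H10 and O4-H4. The steps of one class all share one pattern of changing bonds between the same elements; in this step a carbon-hydrogen bond forms, a hydrogen-oxygen bond forms, a carbon-hydrogen bond breaks, a hydrogen-oxygen bond breaks, a carbon-oxygen single bond becomes a double bond and a carbon-oxygen double bond becomes a single bond; the members are steps that start from one molecule, taken from two public data sets and computed anew. Of a structure only the changing bonds, and which of them have an atom in common, decide on membership; 10 non-hydrogen atoms is the largest member's size. The reactant is a neutral, open-chain amide. Its carbonyl carbon C5 carries a methyl group and the double bond to O2, and its nitrogen N3 carries a methyl group and C10. C10 is a saturated carbon with four different substituents: N3, an amino group, H10 and the hydroxyl oxygen O4. No configuration is drawn at C10. H10 is the one hydrogen on C10, and H4 is the one hydrogen on O4. The chain from O2 to O4 runs through C5, N3 and C10, with N3 as the atom joining the two reacting carbons. C10-O4 rises to a double bond and C5-O2 drops to a single bond. At the saddle point six of the seven named atoms form a ring, and the other labelled atom lies outside it. The product is a urea: C10 is now a carbonyl carbon with O4 as its oxygen, and it bears the amino group and N3. C5 is now a saturated carbon bearing N3, a methyl group, H10 and a hydroxyl group made of O2 and the former H4, and its configuration is also undrawn. Barriers from the minimum at the reactant end of the path, in electronic energy, in the gas phase, on geometries optimised at B3LYP-D3(BJ)/def2-SVP. Between B3LYP-D3(BJ)/def2-SVP and ωB97M-V/def2-TZVP this step's barrier moves by +1.5 kcal/mol: from 58.0 kcal/mol to 59.5 kcal/mol. Among the 80 steps of its class computed alike the median move is +3.2 kcal/mol; between +1.9 kcal/mol and +5.4 kcal/mol lie eight of ten: this step lies under the lower end of that span. Take the barrier at B3LYP-D3(BJ)/def2-SVP of a next step computed alike and add the median of its class; the barrier at ωB97M-V/def2-TZVP should lie within 2.2 kcal/mol of that: the sum lay that near in eight of ten or more of the steps counted. Left as it stands, this step's 58.0 kcal/mol at B3LYP-D3(BJ)/def2-SVP lies 1.5 kcal/mol from its barrier at ωB97M-V/def2-TZVP; the class's median added gives a sum of 61.2 kcal/mol, 1.7 kcal/mol away: within the allowance; for this one step adding the median widens the miss; the allowance is the greater distance from the median to an end of the span, so a step past the end nearer the median may still lie within it. This step is one of the 80 steps counted.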